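What sits on the reacting atoms? The reaction as drawn is `FC(F)(F)[C:9]([CH:7]=[CH2:1])=[CH2:4].O=C1OCC[C:3]1=[CH2:5]>>O=C1OCC[C@@:3]12[CH2:1][CH:7]=[C:9](C(F)(F)F)[CH2:4][CH2:5]2`. The trifluoromethyl group stands on C9, beside the methylene end C4, while C7 carries a hydrogen beside the methylene end C1. In the other molecule C3 belongs to a five-membered ring ester and stands next to its carbonyl carbon, and C5 is a methylene end outside that ring.

The step drawn here, read from left to right, is a Diels-Alder reaction.

Two bonds form, C1-C3 and C4-C5. C7-C9 rises to a double bond, C1-C7 drops to a single bond, C9-C4 drops to a single bond and C3-C5 drops to a single bond.

What might the structures alone suggest? The forecaster reasoned that both partners were electron-poor and that their frontier orbitals would match only moderately. It reasoned that the trifluoromethyl group on C9 would make the C4-C5 bond costlier to form. The forecaster expected the quaternary spiro centre at C3 to add further to the barrier. For the energy of the whole step, it thought that turning two pi bonds into two sigma bonds should release energy. The forecaster expected lost conjugation at C3 and the quaternary centre to reduce that gain. It thought the trifluoromethyl group on a trisubstituted ring alkene should be favourable.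

How high is the pass, then? The transition state is exo, and its reacting atoms form a ring of six. First the terms of the count: what follows is electronic energy at ωB97M-V/def2-TZVP on geometries from B3LYP-D3(BJ)/def2-SVP in the gas phase wherever nothing else is named, with each barrier counted from the separated molecules. The calculation gives a barrier in electronic energy above the separated molecules at ωB97M-V/def2-TZVP//B3LYP-D3(BJ)/def2-SVP in the gas phase that comes to 15.1 kcal/mol.

The blind forecast of 20.0 kcal/mol for the barrier in electronic energy above the separated molecules at ωB97M-V/def2-TZVP//B3LYP-D3(BJ)/def2-SVP in the gas phase was 4.9 kcal/mol too high.

But is a bare electronic energy what has to be known? What do the vibrations add? Zero-point energy brings a barrier in electronic energy with zero-point energy above the separated molecules at ωB97M-V/def2-TZVP//B3LYP-D3(BJ)/def2-SVP in the gas phase that comes to 16.7 kcal/mol. Enthalpy comes with a barrier in enthalpy above the separated molecules at ωB97M-V/def2-TZVP//B3LYP-D3(BJ)/def2-SVP in the gas phase that comes to 16.1 kcal/mol. The harmonic free energy shows a barrier in free energy (harmonic, 1 atm) above the separated molecules at ωB97M-V/def2-TZVP//B3LYP-D3(BJ)/def2-SVP in the gas phase that comes to 30.1 kcal/mol.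

Can the soft vibrations be trusted as harmonic? The treatment of low modes after Grimme gives each vibration an entropy between that of a harmonic oscillator and that of a free rotor, closer to the rotor the softer the vibration, while zero-point energy and enthalpy stay harmonic. That treatment yields a barrier in free energy (low modes after Grimme, 1 atm) above the separated molecules at ωB97M-V/def2-TZVP//B3LYP-D3(BJ)/def2-SVP in the gas phase that comes to 30.9 kcal/mol.

And the standard state? The harmonic treatment now carries a barrier in free energy (harmonic, 1 M) above the separated molecules at ωB97M-V/def2-TZVP//B3LYP-D3(BJ)/def2-SVP in the gas phase that comes to 28.2 kcal/mol. The Grimme treatment carries a barrier in free energy (low modes after Grimme, 1 M) above the separated molecules at ωB97M-V/def2-TZVP//B3LYP-D3(BJ)/def2-SVP in the gas phase that comes to 29.0 kcal/mol.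

Must the count begin from separated molecules? The two partners can also meet in a complex, and from it the calculation counts a barrier in electronic energy above the complex of the two partners at ωB97M-V/def2-TZVP//B3LYP-D3(BJ)/def2-SVP in the gas phase that comes to 21.7 kcal/mol. The same complex yields a barrier in free energy (harmonic, 1 atm) above the complex of the two partners at ωB97M-V/def2-TZVP//B3LYP-D3(BJ)/def2-SVP in the gas phase that comes to 24.8 kcal/mol.

How far apart do the two zeros lie? Counted from the complex of the two partners the barrier in electronic energy at B3LYP-D3(BJ)/def2-SVP in the gas phase is 8.7 kcal/mol higher than counted from the separated molecules. Keep basis-set superposition in mind: with a double-zeta basis, partners that sit close use each other's basis functions, so the complex and the saddle point both come out a few kcal/mol too low relative to the separated molecules.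

Where does the step lead? The smaller basis has a reaction energy in electronic energy between the minima at the two ends of the path at B3LYP-D3(BJ)/def2-SVP in the gas phase that comes to -41.6 kcal/mol. The path ends with a reaction energy in electronic energy between the minima at the two ends of the path at ωB97M-V/def2-TZVP//B3LYP-D3(BJ)/def2-SVP in the gas phase that comes to -44.8 kcal/mol. The separate molecules show a reaction energy in electronic energy between the separate, relaxed molecules of the two sides at ωB97M-V/def2-TZVP//B3LYP-D3(BJ)/def2-SVP in the gas phase that comes to -51.4 kcal/mol.

The blind forecast of -37.0 kcal/mol for the reaction energy in electronic energy between the separate, relaxed molecules of the two sides at ωB97M-V/def2-TZVP//B3LYP-D3(BJ)/def2-SVP in the gas phase was 14.4 kcal/mol too high.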